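Let us begin with what the forecaster could see, and what it could not. The structures, the bonds that change, the level and the medium were in view, and no number of the calculation was. You stand in the same spot now. Here is the step as drawn: `CC(=O)/[CH:8]=[N+:2](/C)[CH2-:4].O=C1OC(=O)[CH:3]=[CH:9]1>>CC(=O)[C@H:8]1[N:2](C)[CH2:4][C@H:3]2C(=O)OC(=O)[C@@H:9]12`. The step drawn here, read from left to right, is a 1,3-dipolar cycloaddition of an azomethine ylide to an alkene. Partner A is `[CH2-:4]/[N+:2](C)=[CH:8]\C(C)=O`, which bears N2, C4 and C8, and partner B is `O=C1[CH:9]=[CH:3]C(=O)O1`, which bears C3 and C9.

Read the drawing for a moment. N2 carries the formal positive charge, C4 is a methylene end with the formal negative charge, and C8 bears the acetyl group. In partner B, C3 and C9 are the two carbons of the double bond in the anhydride ring. Two bonds form, C8-C9 and C4-C3.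

How would you reason from there? The forecaster argued that C4 should be the most nucleophilic site, and that the acetyl group should make C8 less so. It expected C4-C3 to be clearly shorter than C8-C9 at the transition state. The forecaster reasoned that the acetyl group would raise the barrier, and that the activated alkene should still keep it down. The forecaster concluded that an exothermic addition to an activated alkene should give an early transition state with both forming bonds long.

Now the calculation. What kind of point is the saddle? It has a single imaginary frequency of 246i cm-1, and the path runs in one stage. Take the bond at the methylene end. The optimised structure has a C4-C3 distance of 2.29 Å at the transition state. The forecast of 2.20 Å for C4-C3 came out 0.09 Å too short, which counts as a hit. The acetyl end comes next, with a C8-C9 distance of 2.56 Å. The forecast of 2.50 Å for C8-C9 came out 0.06 Å too short, which counts as a hit.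

Now a convention: by bond order is meant the Wiberg bond order in the IAO basis, by charge the IAO charge, at B3LYP-D3(BJ)/def2-SVP. With that in hand, how far have the new bonds come? The calculation finds a C8-C9 bond order of 0.21 at the transition state and a C4-C3 bond order of 0.30. The bonds of the old framework stand at a C9-C3 bond order of 1.50 and a C4-N2 bond order of 1.37. C8-C9 stands at 16% of its change in bond order, and C4-C3 stands at 25% of its change in bond order. The two forming bonds have made 20% of their change in bond order on average, with a synchronicity of 0.78 at the transition state. On where the saddle point sits along the path: the blind forecast that the transition state would be early holds: the saddle point is early.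

Where do the electrons go? Look at the frontier orbitals: partner A has the HOMO of partner A at -5.2 eV at B3LYP-D3(BJ)/def2-SVP, and partner B has the LUMO of partner B at -3.3 eV at B3LYP-D3(BJ)/def2-SVP. The gap from the HOMO of partner A to the LUMO of partner B at B3LYP-D3(BJ)/def2-SVP, 1.9 eV, is smaller than the gap from the HOMO of partner B to the LUMO of partner A at B3LYP-D3(BJ)/def2-SVP, 7.1 eV. Partner A has given up 0.26 e of charge at the transition state, and partner B has taken up 0.26 e of charge at the transition state.

Now for the energies. The level is ωB97M-V/def2-TZVP//B3LYP-D3(BJ)/def2-SVP in the gas phase, the energies are given in electronic energy and a barrier is counted from the separated molecules, unless something else is named. What does it cost to bend the two partners into shape? The electronic distortion energy of partner B at B3LYP-D3(BJ)/def2-SVP in the gas phase, 5.6 kcal/mol, is smaller than that of partner A, 8.2 kcal/mol. Against that stands an electronic interaction energy of -24.1 kcal/mol between the two distorted partners at the transition state at B3LYP-D3(BJ)/def2-SVP in the gas phase. From start to finish, the step has a -58.8 kcal/mol reaction energy between the separate, relaxed molecules of the two sides, in electronic energy at ωB97M-V/def2-TZVP//B3LYP-D3(BJ)/def2-SVP in the gas phase.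

And where does the saddle point lie in energy? Seen from the complex, the calculation gives a barrier of 2.8 kcal/mol above the complex of the two partners, in electronic energy at ωB97M-V/def2-TZVP//B3LYP-D3(BJ)/def2-SVP in the gas phase. The other count comes to a barrier of -4.5 kcal/mol above the separated molecules, in electronic energy at ωB97M-V/def2-TZVP//B3LYP-D3(BJ)/def2-SVP in the gas phase. The blind forecast of 9.0 kcal/mol for the barrier in electronic energy above the separated molecules at ωB97M-V/def2-TZVP//B3LYP-D3(BJ)/def2-SVP in the gas phase came out 13.5 kcal/mol too high. Counted from the separated molecules this barrier is negative: the two first bind to a complex 7.3 kcal/mol below them, and the saddle point still lies below where they started. The transition state computed for this step is the exo one; the endo one lies lower in energy.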